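Which end of `C#[N+][NH-]` goes to which carbon of the ring double bond in `CCCC1=CCCCC1`, and how high is the barrier each way?

Good question, and we can begin with the drawing before any calculation. In the labelled alkene, `CCC[C:3]1=[CH:5]CCCC1`, the double bond joins C3 and C5 inside a six-membered ring. C3 carries the propyl group and a ring carbon, and it has no hydrogen. C5 carries one hydrogen and a ring carbon. The small partner, `[CH:6]#[N+:2][NH-:4]`, is a chain of three heavy atoms. C6 stands at one end with a hydrogen, N2 stands in the middle with the formal positive charge, and N4 stands at the other end with a hydrogen and the formal negative charge.

Both ends of that chain must find a carbon of the double bond, and there are two ways to pair them. The propyl-bearing carbon at carbon path is drawn as `[CH:6]#[N+:2][NH-:4].CCC[C:3]1=[CH:5]CCCC1>>CCC[C@:3]12CCCC[C@H:5]1[NH:4][N:2]=[CH:6]2`, and there C6-C3 and N4-C5 form. The propyl-bearing carbon at nitrogen path is drawn as `[CH:6]#[N+:2][NH-:4].CCC[C:3]1=[CH:5]CCCC1>>CCC[C@:3]12CCCC[C@H:5]1[CH:6]=[N:2][NH:4]2`, and there C6-C5 and N4-C3 form. On either path C3-C5 drops to a single bond. The products are `CCC[C@@:3]12[CH:6]=[N:2][NH:4][C@@H:5]1CCCC2` and `CCC[C@:3]12CCCC[C@H:5]1[CH:6]=[N:2][NH:4]2`, and each has a five-membered ring fused to the six-membered ring. In both, N4 keeps its hydrogen and its link to N2, and C6-N2 is drawn as a double bond. They differ in what C3 is joined to: C6 in one product, N4 in the other.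

From the structures alone one might try to guess the outcome. The forecaster reasoned that the alkene would act as the electron-rich partner. It reasoned that the occupied orbital of the alkene would have its larger lobe on C5, and that the accepting orbital of the small partner would have its larger lobe on C6. It argued that matching those lobes should send C6 to C5 and N4 to C3. It thought that the fully substituted C3 would be a poor site for the carbon end of the chain. The forecaster expected that the propyl-bearing carbon at nitrogen path would have the clearly lower barrier.

The level is ωB97M-V/def2-TZVP//B3LYP-D3(BJ)/def2-SVP in the gas phase, the energies are given in electronic energy and a barrier is counted from the separated molecules, unless something else is named. On the two barriers, the blind forecast that the propyl-bearing carbon at nitrogen path would have the lower barrier does not hold: the barrier in electronic energy above the separated molecules at ωB97M-V/def2-TZVP//B3LYP-D3(BJ)/def2-SVP in the gas phase on the propyl-bearing carbon at carbon path, 11.6 kcal/mol, and that on the propyl-bearing carbon at nitrogen path, 11.5 kcal/mol, are about the same.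

Now let us walk along each path. Each one passes through a transition state in which the reacting atoms form a ring of five atoms. On the one side the optimised structure has lengths of 2.18 Å for C6-C3 and 2.50 Å for N4-C5 at the transition state of the propyl-bearing carbon at carbon path. On the rival side the matching structure has lengths of 2.19 Å for C6-C5 and 2.53 Å for N4-C3 at the transition state of the propyl-bearing carbon at nitrogen path.

Set the two heights next to each other: the barrier in electronic energy above the separated molecules at ωB97M-V/def2-TZVP//B3LYP-D3(BJ)/def2-SVP in the gas phase of the propyl-bearing carbon at nitrogen path and that of the propyl-bearing carbon at carbon path lie 0.1 kcal/mol apart, which counts as about the same. The propyl-bearing carbon at nitrogen path and the propyl-bearing carbon at carbon path lie too close to name a winner.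

How far have the bonds come at those saddle points? For that question we need a measure, and here the bond orders are of Wiberg's kind, in the IAO basis, at B3LYP-D3(BJ)/def2-SVP. In those terms, the two paths are about the same in the mean share of their change in bond order that the two forming bonds have made and the synchronicity, all at the transition state. And where on the way do the saddle points stand? The transition state is early in both paths.

Take the barriers once more, now from the geometry calculation itself: the barrier in electronic energy above the separated molecules at B3LYP-D3(BJ)/def2-SVP in the gas phase on the propyl-bearing carbon at carbon path, 7.8 kcal/mol, and that on the propyl-bearing carbon at nitrogen path, 7.4 kcal/mol, are about the same.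

That leaves the two products, each set against the starting pair: the reaction energy in electronic energy between the separate, relaxed molecules of the two sides at ωB97M-V/def2-TZVP//B3LYP-D3(BJ)/def2-SVP in the gas phase on the propyl-bearing carbon at carbon path, -66.2 kcal/mol, is higher than that on the propyl-bearing carbon at nitrogen path, -67.3 kcal/mol.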